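Notes on one step, starting from what the forecaster saw on its first look at the structures: `COC[C@@:6](C1CC1)([C:1](=[O:2])[O-:3])[N+:9](=[O:4])[O-:7]>>COC[C:6](C1CC1)=[N+:9]([O-:4])[O-:7].[C:1](=[O:2])=[O:3]`.

As drawn, from left to right, this step is a loss of carbon dioxide from a nitroacetate anion.

The forecaster thought of it as one bond lengthening until it breaks, with the electron pair left on C6 passing into the nitro group.

Reading the drawing for myself: C6 carries four groups, namely the carboxylate carbon C1, the nitrogen N9 of the nitro group, a cyclopropyl ring and a methoxymethyl group. The formal negative charge of the left side sits on O3, and N9 bears its usual pair of charges with O7. On the right side, C1 leaves with O2 and O3 as carbon dioxide, and C6 keeps three groups. C1-C6 breaks, and it is the one bond drawn as breaking. As drawn, C6-N9 rises to a double bond, O3-C1 rises to a double bond, and N9-O4 drops to a single bond.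

Back to the forecaster. It pictured the negative charge ending up shared over O4 and O7. It reasoned that nothing else would rearrange. The whole reorganization should then be that one lengthening, along with planarization at C6 and a shortening of C6-N9. The forecaster argued that the substituents would all push the same way. The nitro group should stabilize the incipient carbanion, and it should leave C1-C6 weak from the outset. The cyclopropyl ring might help the developing planar centre through its bent bonds. The methoxymethyl group was thought to withdraw a little by induction. The forecaster expected the polar surroundings to stabilize carboxylate and product alike, so the medium would shift the balance only slightly. The forecaster concluded that a weak bond of this kind should give a barrier that the zero-point correction would trim slightly. At the saddle point, C1-C6 should be stretched past its reactant value yet short of the product distance. Carbon dioxide should be close to linear by then, and C6 should be largely planar. The forecaster judged that the transition state would be central, between the two ends.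

Now the calculation, and the shape of the path comes first. The path runs in one stage.

Then the one bond that breaks. The optimised reactant has C1-C6 measuring 1.59 Å at the reactant end of the path. Stretched out, the same bond shows C1-C6 measuring 2.25 Å at the transition state. On that distance: the forecast of 2.10 Å for C1-C6 proved 0.15 Å too short, which counts as a hit.

A note to self on terms: bond orders are Wiberg bond orders in the IAO basis and charges are IAO charges, at B3LYP-D3(BJ)/ma-def2-SVP (with p functions on hydrogen). Charges come next. The carboxyl carbon carries 0.52 e on C1 at the reactant end of the path, then 0.62 e on C1 at the transition state. Its neighbour carries 0.02 e on C6 at the reactant end of the path, then -0.07 e on C6 at the transition state.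

Now the bond orders at the saddle point. The optimised structure has C1-C6 with a bond order of 0.24, and C1-C6 stands at 72% of its change in bond order. On the nitrogen side it has C6-N9 with a bond order of 1.22, beside N9-O4 with a bond order of 1.29 and N9-O7 with a bond order of 1.28. Around the departing carbon it has O3-C1 with a bond order of 1.78 and C1-O2 with a bond order of 1.78. The blind forecast that the transition state would be central does not hold: this is a late transition state.

Energies now. The setting, unless another is named: electronic energy with zero-point energy, ωB97M-V/def2-TZVP//B3LYP-D3(BJ)/ma-def2-SVP (with p functions on hydrogen), a conductor-like polarizable continuum model of water, with a barrier measured from the minimum at the reactant end of the path; the geometries were optimised in that medium too. The balance of the step comes to a 6.9 kcal/mol reaction energy at ωB97M-V/def2-TZVP//B3LYP-D3(BJ)/ma-def2-SVP (with p functions on hydrogen) in a conductor-like polarizable continuum model of water, in electronic energy with zero-point energy, between the minima at the two ends of the path.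

Next, the effect of the medium on the climb. Going from the gas phase to a conductor-like polarizable continuum model of dichloromethane at B3LYP-D3(BJ)/ma-def2-SVP (with p functions on hydrogen), both on the geometries optimised in a conductor-like polarizable continuum model of water, in electronic energy, raises the barrier, counted from the reactant at its lowest located minimum, by 4.1 kcal/mol. Likewise, going from the gas phase to a conductor-like polarizable continuum model of acetonitrile at B3LYP-D3(BJ)/ma-def2-SVP (with p functions on hydrogen), both on the geometries optimised in a conductor-like polarizable continuum model of water, in electronic energy, raises the barrier, counted from the reactant at its lowest located minimum, by 4.4 kcal/mol. And for the third medium, going from the gas phase to a conductor-like polarizable continuum model of water at B3LYP-D3(BJ)/ma-def2-SVP (with p functions on hydrogen), both on the geometries optimised in a conductor-like polarizable continuum model of water, in electronic energy, raises the barrier, counted from the reactant at its lowest located minimum, by 4.5 kcal/mol.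

Finally, the height of the barrier itself. Level after level on the same structures (the saddle point and the minima on both sides, from B3LYP-D3(BJ)/ma-def2-SVP (with p functions on hydrogen)), the barrier in electronic energy with zero-point energy above the minimum at the reactant end of the path in a conductor-like polarizable continuum model of water reads 10.7 kcal/mol at B3LYP-D3(BJ)/ma-def2-SVP (with p functions on hydrogen), 13.9 kcal/mol at M06-2X/def2-TZVP, 12.0 kcal/mol at PBE0-D3(BJ)/def2-TZVP, 14.2 kcal/mol at ωB97X-D/def2-TZVP and 15.5 kcal/mol at ωB97M-V/def2-TZVP. The blind forecast of 19.0 kcal/mol for the barrier in electronic energy with zero-point energy above the minimum at the reactant end of the path at ωB97M-V/def2-TZVP//B3LYP-D3(BJ)/ma-def2-SVP (with p functions on hydrogen) in a conductor-like polarizable continuum model of water proved 3.5 kcal/mol too high.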